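In `C[N+:7](=[CH2:5])[CH-:10]/[CH:8]=[C:6](/c1ccccc1Cl)[CH3:3]>>C[N:7]([CH3:5])/[CH:10]=[CH:8]\[C:6](c1ccccc1Cl)=[CH2:3]`, the bond to make is H3-C5 and the bond to break is H3-C3. The step drawn here, read from left to right, is a [1,6] shift of hydrogen from a methyl group, cis to the dipole on the far carbon of the vinyl group, to the methylene end of a vinyl azomethine ylide, giving an N-methyl-1-aminodiene. The reactant `[CH2:5]=[N+:7](C)[CH-:10]/[CH:8]=[C:6](\[CH3:3])c1ccccc1Cl` carries its formal charges on neighbouring atoms: N7 is positive and C10 is negative. N7 bears a methyl group, is double-bonded to the methylene carbon C5, and is single-bonded to C10, a carbon with one hydrogen. C10 is joined to C8, and C8 is double-bonded to C6. C6 bears an ortho-chlorophenyl group and the methyl carbon C3, which holds H3 among its three hydrogens. In the same step, C3-C6 rises to a double bond, C8-C10 rises to a double bond, C6-C8 drops to a single bond and N7-C5 drops to a single bond. The product `[CH2:3]=[C:6](/[CH:8]=[CH:10]\[N:7](C)[CH3:5])c1ccccc1Cl` carries no formal charge; C5 is now a second methyl group on N7, and C3 is a methylene end on C6. Electronic energies in the gas phase, barriers from the reactant at its lowest located minimum; both levels on geometries from B3LYP-D3(BJ)/def2-SVP. 8.4 kcal/mol at B3LYP/def2-SVP, 6.4 kcal/mol at B3LYP-D3(BJ)/def2-SVP: this step's barrier moves by -2.0 kcal/mol between the two. The moves of 127 steps computed alike in its class have the median -1.5 kcal/mol; eight of ten of those steps lie between -2.2 kcal/mol and -0.2 kcal/mol: this step lies inside that span. The barrier at B3LYP-D3(BJ)/def2-SVP of a next step computed alike is estimated by its barrier at B3LYP/def2-SVP with the class's median added, give or take 1.3 kcal/mol: it held in eight of ten or more of these steps. If nothing is added, this step's barrier at B3LYP/def2-SVP is 2.0 kcal/mol off the one at B3LYP-D3(BJ)/def2-SVP; the median puts the sum at 6.9 kcal/mol, a distance of 0.5 kcal/mol: within the allowance. The 127 steps counted include this step.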